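The isopropyl member is drawn as `CC(C)[C:9]#[N+:4][C-:5](C)[CH:3]=[C:8](C)[CH3:6]>>CC(C)/[CH:9]=[N:4]/[C:5](C)=[CH:3]\[C:8](C)=[CH2:6]`, the trifluoromethyl member as `C[C:8]([CH3:6])=[CH:3][C-:5](C)[N+:4]#[C:9]C(F)(F)F>>C[C:8](=[CH2:6])/[CH:3]=[C:5](C)\[N:4]=[CH:9]\C(F)(F)F`. Taken from left to right as drawn, each of the two reactions is a [1,6] shift of hydrogen from a methyl group, cis to the dipole on the far carbon of the vinyl group, to the nitrile carbon of a C-vinyl nitrile ylide, giving a 2-azatriene. The chain C9, N4, C5, C3, C8, C6 is common to both members, and the atom labels mean the same in each. On the left-hand side of each reaction stands the ylide: C9 is the nitrile carbon, N4 carries a formal positive charge, C5 carries a formal negative charge, and C6 is a methyl carbon that bears H6. On the right-hand side of each stands an uncharged open chain with the former H6 on C9 and a methylene end at C6. The right-hand side has one new bond, H6-C9, and H6-C6 is lost. C6-C8 rises to a double bond, C3-C5 rises to a double bond, and C8-C3 drops to a single bond. The triple bond at the nitrile carbon is a double bond on the right-hand side. The one group that is changed stands on C9, an atom whose bonds change, on both sides of each reaction. Its carbon bears two methyl groups and a hydrogen in the isopropyl member and three fluorine atoms in the trifluoromethyl member. C6 lies further off: N4, C5, C3 and C8 stand between it and C9. Structures are not part of the comparison: reactants and products are those optimised at B3LYP-D3(BJ)/def2-SVP for both levels; two reaction energies within 1.0 kcal/mol of each other are too close to call; otherwise the more negative one is named as the lower; right-hand side less left-hand side, taken between the reactant and the product, each at its lowest located minimum: that is either member's reaction energy; what is compared throughout is the electronic reaction energy in the gas phase. At B3LYP-D3(BJ)/def2-SVP, -22.6 kcal/mol is computed as the reaction energy of the isopropyl member, -22.9 kcal/mol as that of the trifluoromethyl member, 0.3 kcal/mol from each other: no lower member is named. At ωB97M-V/def2-TZVP the isopropyl member shows a reaction energy of -26.0 kcal/mol, the trifluoromethyl member one of -24.4 kcal/mol: the isopropyl member is lower in reaction energy by 1.6 kcal/mol. On paper, the trifluoromethyl member's reaction forwards and the isopropyl member's backwards add up to an exchange, whose energy is the trifluoromethyl member's reaction energy less the isopropyl member's. Putting ωB97M-V/def2-TZVP in place of B3LYP-D3(BJ)/def2-SVP shifts the isopropyl member's reaction energy by -3.4 kcal/mol and the trifluoromethyl member's by -1.5 kcal/mol; the difference between the two changes by 1.9 kcal/mol, from -0.3 kcal/mol to +1.6 kcal/mol. From 113 reactions of this class 123 pairs were formed and counted: signs aside, the median is 3.7 kcal/mol for a reaction energy's shift and 0.7 kcal/mol for a difference's change, and 1.2 kcal/mol bounds the change in eight pairs out of ten; for the 88 pairs that can be ranked at B3LYP-D3(BJ)/def2-SVP, the ranking at ωB97M-V/def2-TZVP is the same in 69, reversed in none and too close to call in 19; this pair is one of the pairs counted for the class. If a pair is a new one of this class, estimate the difference at ωB97M-V/def2-TZVP by the one at B3LYP-D3(BJ)/def2-SVP; eight times out of ten the two lie within 1.2 kcal/mol; in 69 of the 88 ranked pairs the lower member stays the same; for a single reaction energy the median shift is 3.7 kcal/mol: at least twice a difference's 0.7 kcal/mol; agreement between the two settings is counted; the accuracy of either level is a separate matter. Held against that rule, this pair's difference changes by 1.9 kcal/mol, outside the rule's 1.2 kcal/mol; the call is too close at B3LYP-D3(BJ)/def2-SVP; at ωB97M-V/def2-TZVP the lower reaction energy belongs to the isopropyl member.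

How often such an estimate holds was counted on some computed cases of the class; for further cases it may hold less often.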